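`c1c[cH:1][n:7][n:8][cH:3]1.COB(OC)[C:9]#[CH:6]`

Two carbon-carbon bonds, C3-C6 and C1-C9, have to be made and two carbon-nitrogen bonds, C3-N8 and N7-C1, have to be broken in the reaction as drawn: `c1c[cH:1][n:7][n:8][cH:3]1.COB(OC)[C:9]#[CH:6]>>COB(OC)[c:9]1[cH:1]cc[cH:3][cH:6]1.[N:8]#[N:7]`. As drawn, from left to right, this step is a Diels-Alder reaction of a triazine or pyridazine with an alkyne in which dinitrogen leaves in the same kinetic step. From the saddle point the path followed at this level leads down to the aromatic ring and dinitrogen and passes the bicyclic adduct's geometry without stopping at a minimum. One reactant is pyridazine, a six-membered ring of four carbons and two adjacent nitrogens. C1 and C3 are the ring carbons bonded to N7 and N8 respectively, and each bears one hydrogen. The other reactant is dimethyl ethynylboronate, a terminal alkyne: C6 bears one hydrogen, and C9 bears a boron atom that carries two methoxy groups. Two molecules stand on the product side. One is dimethyl phenylboronate, in which C9 is a ring carbon bonded to C1, C6 and the boron atom. In this new ring C6 lies between C9 and C3, and the two unlabelled carbons of pyridazine complete the ring between C1 and C3. C6-C9, the triple bond of the alkyne, is here a bond of the benzene ring. The other product is dinitrogen: N8-N7, a ring bond in pyridazine, is its triple bond. The energies are electronic, in the gas phase; only the level of the energy changes: the geometries are those of B3LYP-D3(BJ)/def2-SVP; reaction energies are differences between the separate, relaxed molecules of the two sides. This step's reaction energy is -92.0 kcal/mol at B3LYP-D3(BJ)/def2-SVP and -90.8 kcal/mol at B3LYP-D3(BJ)/def2-TZVP: a shift of +1.2 kcal/mol. In this class, with 156 steps counted, the shift has a median of +1.0 kcal/mol, eight of ten from 0.0 kcal/mol to +1.7 kcal/mol; this step, one of those counted, lies inside that span. On a further step of the class, its reaction energy at B3LYP-D3(BJ)/def2-SVP plus 1.0 kcal/mol stands for the one at B3LYP-D3(BJ)/def2-TZVP, with a margin of 1.0 kcal/mol, as far as that span reaches from the median; such a margin covers the move from one level to the other and says nothing of the error left at the second. On this step: -92.0 kcal/mol plus 1.0 kcal/mol gives -91.0 kcal/mol; at B3LYP-D3(BJ)/def2-TZVP the calculation gives -90.8 kcal/mol, 0.2 kcal/mol away, inside the margin.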